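Which bonds have to be made and broken in `C[C:1](C)=[S+:4][O-:6].c1cncc([C:3]#[CH:2])c1>>C[C:1]1(C)[S:4][O:6][CH:2]=[C:3]1c1cccnc1`, and what barrier does this step have among the steps of its class?

As drawn, from left to right, this step is a 1,3-dipolar cycloaddition of a sulfine (a thiocarbonyl oxide) to an alkyne.

C1-C3 and O6-C2 have to be made, and no bond breaks outright. C1-S4 drops to a single bond, and C3-C2, a triple bond in the alkyne, drops to a double bond. S4-O6 is drawn as a single bond on both sides of the arrow. The sulfine `C[C:1](C)=[S+:4][O-:6]` carries two methyl groups on C1, so this carbon bears no hydrogen, and its remaining bond is the double bond to S4. S4 carries the formal positive charge, and O6, bound to S4 alone, carries the formal negative charge. The alkyne `[CH:2]#[C:3]c1cccnc1` is a terminal one: C2 bears a hydrogen and C3 bears a pyridine ring, attached meta to the ring nitrogen. So the two new bonds pair the carbon of the sulfine with the substituted alkyne carbon, and the oxygen with the terminal alkyne carbon. Sulfur, lying between C1 and O6, takes part in no new bond. At the saddle point the reacting atoms C1, S4, O6, C2 and C3 form a ring of five atoms. The product `C[C:1]1(C)[S:4][O:6][CH:2]=[C:3]1c1cccnc1` is a neutral ring closed through the new bonds, with S4 and O6 free of formal charge; C1 now bears its two methyl groups beside S4 and C3, C3 bears the pyridine ring, and C2 keeps its hydrogen beside O6.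

Barriers from the separated molecules, in electronic energy, in the gas phase, on geometries optimised at B3LYP-D3(BJ)/def2-SVP. This step's barrier reads 23.7 kcal/mol at M06-2X/def2-TZVP and 23.7 kcal/mol at ωB97M-V/def2-TZVP, a move by 0.0 kcal/mol. Of its class 511 steps are computed alike: for them that move has a median of -0.5 kcal/mol, and eight of ten lie between -1.1 kcal/mol and +0.2 kcal/mol: this step lies inside that span. The class's median move, -0.5 kcal/mol, is small: what counts on a next step of this class computed alike is the allowance: the barrier at M06-2X/def2-TZVP with the median added came within 0.7 kcal/mol of the barrier at ωB97M-V/def2-TZVP in eight of ten or more of these steps. Tried on this step: 23.2 kcal/mol expected, 23.7 kcal/mol found at ωB97M-V/def2-TZVP: off by 0.5 kcal/mol, inside the allowance.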